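`CC(C)/[CH:8]=[S+:6]/[O-:1].C[C:4]#[C:5]Br>>CC(C)[C@@H:8]1[S:6][O:1][C:5](Br)=[C:4]1C`

`COc1cccc(/[CH:8]=[S+:6]/[O-:1])c1.C[C:4]#[C:5]Br>>COc1cccc([C@H:8]2[S:6][O:1][C:5](Br)=[C:4]2C)c1`

The two reactions shown share their class: either one, taken from left to right as drawn, is a 1,3-dipolar cycloaddition of a sulfine (a thiocarbonyl oxide) to an alkyne.

Both reactions have the same alkyne on the left-hand side: a triple bond joins C4 and C5, C4 carries a methyl group, and C5 carries a bromine atom. The other molecule on the left-hand side of each reaction is a sulfine, in which C8 is doubly bonded to S6, S6 carries a formal positive charge, and O1, bonded to S6, carries a formal negative charge. The right-hand side of each reaction is one neutral molecule with a five-membered ring, made up of C8, S6, O1, C5 and C4. Two bonds form in both reactions: C8-C4 and O1-C5. C8-S6 drops to a single bond. C4-C5 is a triple bond on the left-hand side and a double bond in the ring. As drawn, both reactions lose no connection between atoms. The one group that is changed stands on C8, an atom whose bonds change, on both sides of each reaction. In the isopropyl member, C8 carries the isopropyl group through that group's central carbon. In the 3-methoxyphenyl member, C8 is bonded to a carbon of the phenyl ring, and the methoxy group stands in the meta position of that ring, further off from C8.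

A difference of 1.0 kcal/mol or less is too close to call; above that, the lower reaction energy is the more negative or less positive one; the four reaction energies are electronic energies, computed at B3LYP-D3(BJ)/def2-SVP; the structures of reactants and products were optimised once, in the gas phase, and both media use them; for both members the reaction energy is taken between the separate, relaxed molecules of the two sides, right-hand side less left-hand side.

For the reaction energy in the gas phase the calculation returns -67.7 kcal/mol for the isopropyl member and -63.8 kcal/mol for the 3-methoxyphenyl member; the two differ by 3.9 kcal/mol, with the isopropyl member the lower.

Taken in a conductor-like polarizable continuum model of acetonitrile, the reaction energy is -63.2 kcal/mol in the isopropyl member's case and -59.6 kcal/mol in the 3-methoxyphenyl member's, so that the isopropyl member lies 3.6 kcal/mol lower.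

Subtracting the isopropyl member's reaction energy from the 3-methoxyphenyl member's gives the energy of a formal exchange: the 3-methoxyphenyl member's reaction forwards, the isopropyl member's backwards.

The step from the gas phase to the conductor-like model of acetonitrile changes the reaction energy of the isopropyl member by +4.5 kcal/mol and that of the 3-methoxyphenyl member by +4.2 kcal/mol; the difference was +3.9 kcal/mol and becomes +3.6 kcal/mol: a change of 0.3 kcal/mol.

Within the class (566 counted pairs from 461 reactions), the median sizes are 4.7 kcal/mol for the shift of a reaction energy and 0.5 kcal/mol for the change of a difference; in eight pairs out of ten the change stays at 1.0 kcal/mol or less; of 435 pairs with a lower member in the gas phase, that member is still the lower in the conductor-like model of acetonitrile in 411, the other one in 1, and the call is too close in 23; this pair was itself counted.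

For one more pair from the class, estimate the difference in the conductor-like model of acetonitrile by the one in the gas phase; eight times out of ten the two lie within 1.0 kcal/mol; in 411 of the 435 ranked pairs the lower member stays the same; for a single reaction energy the median shift is 4.7 kcal/mol, two times the difference's 0.5 kcal/mol or more; the counts compare one setting with the other and give no verdict on the continuum model.

This pair's own difference changes by 0.3 kcal/mol between the two settings, within the rule's 1.0 kcal/mol; in the gas phase as in the conductor-like model of acetonitrile, the lower reaction energy belongs to the isopropyl member.

How often such an estimate holds was counted on some computed cases of the class; for further cases it may hold less often.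

A basis as small as def2-SVP describes oxidised sulfur poorly. On the same geometries the more reliable ωB97M-V/def2-TZVP gives gas-phase reaction energies of -55.9 kcal/mol for the isopropyl member and -55.4 kcal/mol for the 3-methoxyphenyl member. By those values the two reaction energies are too close to rank. In acetonitrile, by the same solvent shifts as above, they become -51.4 kcal/mol for the isopropyl member and -51.2 kcal/mol for the 3-methoxyphenyl member, so there the two reaction energies are too close to rank.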